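`C[S:8]C.C1CC[CH:4]([Br:2])CC1`

Two methyl groups sit on S8, and nothing else is bonded to that sulfur. The second molecule is a ring of six carbon atoms. One ring carbon, C4, carries Br2 and one hydrogen, and its two neighbours in the ring are methylene groups. The step as drawn is `C[S:8]C.C1CC[CH:4]([Br:2])CC1>>C[S+:8](C)[CH:4]1CCCCC1.[Br-:2]`. The step drawn here, read from left to right, is a bimolecular alkylation of a sulfide by an alkyl halide to a sulfonium salt. On the right, S8 carries three carbon groups and a formal positive charge, and Br2 stands alone as an anion. So the S8-C4 bond forms and the C4-Br2 bond breaks.

From these structures the forecaster pictured the sulfur attacking C4 from the side opposite the bromine. It thought that the sulfur would be a weak neutral nucleophile. The forecaster reasoned that a secondary ring carbon and the two methyl groups on sulfur would stand in the way of the new bond. The forecaster argued that bromide should be a good leaving group and that the medium should ease the separation of charge somewhat. The forecaster concluded that the barrier would fall in the range of secondary alkyl halides with neutral sulfur nucleophiles. The forecaster reasoned that a weak nucleophile and a good leaving group would put the carbon-bromine change ahead of the sulfur-carbon change. The forecaster expected a transition state neither very early nor very late. It reasoned that one transition state and no intermediate would make the path a single stage.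

Now the calculation. The level is B3LYP-D3(BJ)/ma-def2-SVP (with p functions on hydrogen) in a conductor-like polarizable continuum model of acetonitrile and the energies are given in electronic energy, unless something else is named; a barrier is counted from the complex of the two partners; the geometries were optimised in that medium too. Charges are IAO charges and bond orders are Wiberg bond orders in the IAO basis.

Where on the path does the transition state lie? The transition state comes at 49% of the stretch of the path in which the bonds change. Around C4, at 49% of the stretch of the path in which the bonds change the electronic energy at B3LYP-D3(BJ)/ma-def2-SVP (with p functions on hydrogen) in a conductor-like polarizable continuum model of acetonitrile is 17.0 kcal/mol above the complex of the two partners, with S8-C4 at 2.68 Å (bond order 0.29), C4-Br2 at 2.81 Å (0.29). The blind forecast that the transition state would be central holds: judged by how far the bond changes have come, the transition state is central.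

How high is that top? The climb comes to a 17.0 kcal/mol barrier in electronic energy above the complex of the two partners at B3LYP-D3(BJ)/ma-def2-SVP (with p functions on hydrogen) in a conductor-like polarizable continuum model of acetonitrile. Beside it stands a 23.4 kcal/mol barrier in electronic energy above the complex of the two partners at ωB97M-V/def2-TZVP//B3LYP-D3(BJ)/ma-def2-SVP (with p functions on hydrogen) in a conductor-like polarizable continuum model of acetonitrile. For the height, the blind forecast of 24.0 kcal/mol for the barrier in electronic energy above the complex of the two partners at B3LYP-D3(BJ)/ma-def2-SVP (with p functions on hydrogen) in a conductor-like polarizable continuum model of acetonitrile lies 7.0 kcal/mol over the calculated value.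

In how many stages does the path run? The blind forecast that the path would run in one stage holds: along the path the bonds change in one stage.

Concerning the sequence, the forecast that C4-Br2 would change before S8-C4 along the path has the numbers leaning in its favour: the bond orders at the transition state put the breaking of C4-Br2 ahead of the forming of S8-C4, though the lead is not large enough on every measure for a firm call.

How do S8-C4 and C4-Br2 stand on the far side of the top? At 98% of the stretch of the path in which the bonds change the electronic energy at B3LYP-D3(BJ)/ma-def2-SVP (with p functions on hydrogen) in a conductor-like polarizable continuum model of acetonitrile is 2.5 kcal/mol above the complex of the two partners, with S8-C4 at 2.04 Å (bond order 0.83), C4-Br2 at 3.27 Å (0.03). At 98% of that stretch the path is not yet at its end: the energy there lies 13.4 kcal/mol above the minimum at the product end of the path. The calculation gives a reaction energy of -10.9 kcal/mol in electronic energy between the minima at the two ends of the path at B3LYP-D3(BJ)/ma-def2-SVP (with p functions on hydrogen) in a conductor-like polarizable continuum model of acetonitrile.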